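Left side, as drawn: `COC[C:6]1([N+:5](=[O:9])[O-:3])CCC[CH2:1]1`, a five-membered carbocycle with a nitro group and a methoxymethyl arm both on ring carbon C6. C6 bears no hydrogen; its ring neighbour C1 is a methylene carbon, and H1 is one of its two hydrogens. In the nitro group, N5 has a formal plus charge, O3 a formal minus charge, and O9 is the doubly bonded oxygen. Right side: `COC[C:6]1=[CH:1]CCC1`, a cyclopentene with the methoxymethyl arm on C6, and `[N:5](=[O:9])[OH:3]`, neutral nitrous acid, with O9 doubly bonded to N5 and the former H1 on O3. The step drawn here, read from left to right, is a five-centre loss of nitrous acid from a nitroalkane. New on the product side is H1-O3: H1 passes from C1 to O3, the oxygen with the formal minus charge on the left. Gone are H1-C1 and C6-N5. C1-C6 rises to a double bond, the only double bond in the product ring. C6 now has three neighbours: C1, its other ring neighbour and the methylene carbon of the arm. C1 is down to one hydrogen. N5 and O3 carry no formal charge on the right. A reaction energy is the difference between the separate, relaxed molecules of the two sides; the comparison is of electronic energies in the gas phase; the geometries come from B3LYP-D3(BJ)/def2-SVP and stay the same at both levels. This step's reaction energy is 26.8 kcal/mol at B3LYP-D3(BJ)/def2-SVP and 20.0 kcal/mol at B3LYP-D3(BJ)/def2-TZVP; that is a shift of -6.8 kcal/mol. For this class (94 counted steps), the shift has its median at -6.4 kcal/mol; -7.4 kcal/mol to -5.5 kcal/mol holds eight of ten; this step, not one of those counted, lies inside that span. Given a further step of the class, take 6.4 kcal/mol off its reaction energy at B3LYP-D3(BJ)/def2-SVP to estimate the one at B3LYP-D3(BJ)/def2-TZVP, with a margin of 1.0 kcal/mol, as far as that span reaches from the median; that margin is on the change of level alone. This step by the rule: 26.8 kcal/mol less 6.4 kcal/mol comes to 20.4 kcal/mol; the calculation at B3LYP-D3(BJ)/def2-TZVP has 20.0 kcal/mol, a gap of 0.4 kcal/mol, inside the margin; if the 6.4 kcal/mol is left out, the gap comes to 6.8 kcal/mol.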